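`C/[N+:6]([CH2-:7])=[CH:2]\c1ccc(F)cc1.Cl[C:9]#[CH:8]`

You asked: when the group on C9 of the triple bond changes, how high is the barrier of this ring closure, and what else changes from member to member along with it?

Let us start with the drawing and take it one atom at a time. Here is the chloro member as a whole: `C/[N+:6]([CH2-:7])=[CH:2]\c1ccc(F)cc1.Cl[C:9]#[CH:8]>>C[N:6]1[CH2:7][C:9](Cl)=[CH:8][C@@H:2]1c1ccc(F)cc1`. One partner is `[CH2-:7]/[N+:6](C)=[CH:2]/c1ccc(F)cc1`, and this molecule is the same in all four members. Its nitrogen, N6, carries a methyl group and a formal positive charge. On one side of N6 stands C7, a methylene end with a formal negative charge. On the other side stands C2, joined to N6 by a double bond, and C2 bears one hydrogen and the fluorophenyl ring. The other partner is `[CH:8]#[C:9]Cl`, with a triple bond between C8 and C9. C8 carries a hydrogen, and C9 carries the group that varies, here a chlorine atom.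

Now the bonds. Two bonds form, C2-C8 and C7-C9, and in every member the reacting atoms form a ring of five atoms at the transition state. C2-N6 drops to a single bond, and C8-C9, drawn triple in the partner, is drawn double in the product. You can read the new ring round in `C[N:6]1[CH2:7][C:9](Cl)=[CH:8][C@@H:2]1c1ccc(F)cc1`: N6 is bonded to C7, C7 to C9, C9 to C8 through the double bond, C8 to C2, and C2 back to N6. The chlorine stays on C9, the fluorophenyl ring stays on C2, and the methyl group stays on N6.

What differs between the members sits on one atom, C9, which is itself a reacting carbon. The other three partners are `[CH:8]#[C:9]CO`, `[CH:8]#[C:9]Br` and `[CH:8]#[C:9]SC`. In the hydroxymethyl member C9 is bonded to a carbon, and the oxygen sits on that carbon. In the bromo member C9 is bonded to a bromine atom. In the methylthio member C9 is bonded to a sulfur atom, which carries a methyl group, and the same ring appears in `CS[C:9]1=[CH:8][C@H:2](c2ccc(F)cc2)[N:6](C)[CH2:7]1`. Sorted by the atom bonded to C9, that makes three kinds: a halogen in the chloro and bromo members, a carbon in the hydroxymethyl member, a sulfur in the methylthio member.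

That leaves three open questions. How high is the barrier in each member? How far have the new bonds come at the transition state, and how evenly? Which quantity changes from member to member along with the barrier?

For the barriers we need a convention: energies are given in electronic energy at ωB97M-V/def2-TZVP//B3LYP-D3(BJ)/def2-SVP in the gas phase and a barrier is counted from the separated molecules, unless something else is named. Take the chloro and hydroxymethyl members: in the calculation, the barrier in electronic energy above the separated molecules at ωB97M-V/def2-TZVP//B3LYP-D3(BJ)/def2-SVP in the gas phase for the chloro member, -1.6 kcal/mol, is higher than that for the hydroxymethyl member, -3.1 kcal/mol. For the bromo and methylthio members, the barrier in electronic energy above the separated molecules at ωB97M-V/def2-TZVP//B3LYP-D3(BJ)/def2-SVP in the gas phase for the methylthio member, -4.9 kcal/mol, is lower than that for the bromo member, -2.2 kcal/mol. Across the four members the calculation finds a range of 3.3 kcal/mol between the lowest and the highest value of the barrier in electronic energy above the separated molecules at ωB97M-V/def2-TZVP//B3LYP-D3(BJ)/def2-SVP in the gas phase in the series.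

Now we take the other quantities one at a time, and you can set each order beside these barriers. Two terms come up from here on: by bond order is meant the Wiberg bond order in the IAO basis, by charge the IAO charge, at B3LYP-D3(BJ)/def2-SVP.

How far has the system come at the saddle point? The transition state is early in all four members. In numbers, on average the two forming bonds stand at 15% of their change in bond order at the transition state of the chloro member, and on average the two forming bonds stand at 14% of their change in bond order at the transition state of the bromo member. For the other two members, on average the two forming bonds stand at 18% of their change in bond order at the transition state of the hydroxymethyl member, and on average the two forming bonds stand at 16% of their change in bond order at the transition state of the methylthio member.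

Which of the two new bonds has come further in the chloro, bromo and hydroxymethyl members? At the transition state of the chloro member, C7-C9 and C2-C8 are about equally far along, and C7-C9 and C2-C8 are about equally far along at the transition state of the bromo member. Turning to the hydroxymethyl member, C7-C9 and C2-C8 are about equally far along at the transition state of the hydroxymethyl member. How evenly do the two new bonds change across all four members? In rising order of the synchronicity at the transition state: the bromo member, 0.91, and the chloro member, 0.91, and the methylthio member, 0.93, about the same; the hydroxymethyl member, 1.00.

Next, look at one distance, the new bond at the carbon with the varying group. In rising order of the length of C7-C9 at the transition state: the hydroxymethyl member, 2.49 Å, and the chloro member, 2.51 Å, about the same; the bromo member, 2.56 Å, and the methylthio member, 2.56 Å, about the same.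

What about the charge on that carbon itself? In rising order of the charge on C9 at the transition state: the methylthio member, -0.24 e; the bromo member, -0.20 e; the chloro member, -0.13 e; the hydroxymethyl member, -0.08 e.

One quantity remains, the energy of the product side against the reactant side. In rising order of the reaction energy in electronic energy between the separate, relaxed molecules of the two sides at ωB97M-V/def2-TZVP//B3LYP-D3(BJ)/def2-SVP in the gas phase: the chloro member, -97.3 kcal/mol, and the bromo member, -96.7 kcal/mol, about the same; the methylthio member, -92.1 kcal/mol; the hydroxymethyl member, -91.0 kcal/mol. Does the reaction energy go along with the barrier here?

Among the four members, in three of the four pairs that differ in both, the lower barrier in electronic energy above the separated molecules at ωB97M-V/def2-TZVP//B3LYP-D3(BJ)/def2-SVP in the gas phase goes with the higher reaction energy between the separate, relaxed molecules of the two sides, in the other one with the lower.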